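`c1ccc([N+:1](=[CH2:5])[O-:6])cc1.Br[C:7]#[CH:3]>>Br[C:7]1=[CH:3][O:6][N:1](c2ccccc2)[CH2:5]1`

`c1ccc([N+:1](=[CH2:5])[O-:6])cc1.OC[C:7]#[CH:3]>>OC[C:7]1=[CH:3][O:6][N:1](c2ccccc2)[CH2:5]1`

One class holds both reactions shown: taken from left to right as drawn, either one is a 1,3-dipolar cycloaddition of a nitrone to an alkyne.

The bromo member and the hydroxymethyl member start from the same nitrone. In it, N1 carries the phenyl group, a double bond to the methylene carbon C5 and a single bond to O6, with the formal plus charge on N1 and the formal minus charge on O6. The second molecule on the left-hand side of each reaction is a terminal alkyne, with C7 triply bonded to C3 and a hydrogen on C3. The right-hand side of each reaction is one molecule with a ring of five atoms, running N1, C5, C7, C3, O6 and back to N1. C5-C7 and O6-C3 are the new bonds. C5-N1 drops to a single bond, and C7-C3 drops to a double bond. The formal charges on N1 and O6 are gone. The one group that changes is the group on C7: a bromine atom in the bromo member, and in the hydroxymethyl member a hydroxymethyl group joined through its methylene carbon, so its oxygen stands two bonds from C7. On each side this group sits on C7 itself, an atom whose bonds change: an alkyne carbon on the left-hand side, a ring carbon on the right-hand side.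

Structures are not part of the comparison: reactants and products are the gas-phase ones in both media; a reaction energy is, for both members, the difference between the separate, relaxed molecules of the two sides, left-hand side subtracted from right-hand side; neither the kind of energy nor the level changes: each number is an electronic reaction energy at B3LYP-D3(BJ)/def2-SVP; lower means more negative or less positive, and a lower member is named only where the two differ by more than 1.0 kcal/mol.

In the gas phase, -58.4 kcal/mol is computed as the reaction energy of the bromo member, -56.5 kcal/mol as that of the hydroxymethyl member: a difference of 1.9 kcal/mol, and the bromo member lies lower.

In a conductor-like polarizable continuum model of acetonitrile the bromo member shows a reaction energy of -54.2 kcal/mol, the hydroxymethyl member one of -51.7 kcal/mol; the two differ by 2.5 kcal/mol, with the bromo member the lower.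

The difference, the hydroxymethyl member's reaction energy less the bromo member's, is itself a reaction energy: that of a formal exchange, the hydroxymethyl member's reaction run forwards and the bromo member's run backwards.

The bromo member's reaction energy shifts by +4.2 kcal/mol between the gas phase and the conductor-like model of acetonitrile; the hydroxymethyl member's shifts by +4.8 kcal/mol; the difference between the two changes by 0.6 kcal/mol, from +1.9 kcal/mol to +2.5 kcal/mol.

For 482 counted pairs from 461 reactions of the class, 0.4 kcal/mol is the median size of a difference's change, 5.3 kcal/mol that of a reaction energy's shift; in eight pairs out of ten the change is 0.9 kcal/mol or less; 315 pairs can be ranked in the gas phase, and in the conductor-like model of acetonitrile the ranking is unchanged in 285, reversed in none and lost, as too close, in 30; the pairs counted for the class include this pair.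

If a further pair from the class is to be judged, take the difference as it stands in the gas phase and use that value in the conductor-like model of acetonitrile: eight pairs out of ten stay within 0.9 kcal/mol; of the 315 ranked pairs the ranking survives in 285; for a single reaction energy the median shift is 5.3 kcal/mol: at least twice a difference's 0.4 kcal/mol; the 0.9 kcal/mol reflects how the differences scatter, not how accurate the continuum model is.

This pair's own difference changes by 0.6 kcal/mol between the two settings, within the rule's 0.9 kcal/mol; the ranking is the same both times: the bromo member lies lower in the gas phase and in the conductor-like model of acetonitrile.

How often such an estimate holds was counted on some computed cases of the class; for further cases it may hold less often.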